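`O=c1o[cH:1][c:8](C(F)(F)F)[cH:3][cH:4]1.O=[N+]([O-])c1ccc([C:6]#[CH:7])cc1>>O=C1O[C@H:1]2[C:8](C(F)(F)F)=[CH:3][C@@H:4]1[CH:7]=[C:6]2c1ccc([N+](=O)[O-])cc1`

`O=c1o[cH:1][c:8](C(F)(F)F)[cH:3][cH:4]1.CC(C)(C)[C:6]#[CH:7]>>CC(C)(C)[C:6]1=[CH:7][C@H:4]2C(=O)O[C@@H:1]1[C:8](C(F)(F)F)=[CH:3]2`

One class holds both reactions shown: taken from left to right as drawn, either one is a Diels-Alder reaction of a 2-pyrone with an alkyne.

The single change between the two reactions is the group on C6: the 4-nitrophenyl member has a 4-nitrophenyl ring there, the tert-butyl member a tert-butyl group. On the left-hand side of each reaction stand two separate molecules. One is the same in both members: a six-membered pyrone ring made up of the ring oxygen, the carbonyl carbon, C1, C8, C3 and C4, with a trifluoromethyl group on C8. The other is an alkyne, with C6 triply bonded to C7 and a hydrogen on C7. On the right-hand side stands one bicyclic molecule. It has two bonds that the left-hand side lacks: C4-C7 and C1-C6. Neither reaction as drawn loses a bond between two atoms outright. C8-C1 drops to a single bond, C4-C3 drops to a single bond, C3-C8 rises to a double bond, and C7-C6 goes from triple to double. C1 and C4 are bridgeheads on the right-hand side, linked by three bridges of two atoms each: C8 and C3, C6 and C7, and the ring oxygen with the carbonyl carbon. The changed group sits directly on C6, an atom whose bonds change: on the left-hand side C6 is an alkyne carbon, on the right-hand side an alkene carbon bonded to C1. In the 4-nitrophenyl member, the nitro group stands on the ring carbon opposite the one bonded to C6.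

Which member has the lower, that is the more negative, reaction energy is said only for differences above 1.0 kcal/mol; one definition serves both members: right-hand side less left-hand side, taken between the separate, relaxed molecules of the two sides; the four reaction energies are electronic energies, computed for the gas phase; reactants and products keep the structures optimised at B3LYP-D3(BJ)/def2-SVP, at whichever level their energy is computed.

At B3LYP-D3(BJ)/def2-SVP, -38.7 kcal/mol is computed as the reaction energy of the 4-nitrophenyl member, -40.3 kcal/mol as that of the tert-butyl member; the two differ by 1.6 kcal/mol, with the tert-butyl member the lower.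

At B3LYP-D3(BJ)/def2-TZVP the reaction energy of the 4-nitrophenyl member is -31.3 kcal/mol and that of the tert-butyl member -32.4 kcal/mol; the tert-butyl member's reaction energy is the lower of the two, by 1.1 kcal/mol.

The tert-butyl member's reaction energy less the 4-nitrophenyl member's equals the energy of an exchange on paper, in which the tert-butyl member's reaction runs forwards and the 4-nitrophenyl member's backwards.

The step from B3LYP-D3(BJ)/def2-SVP to B3LYP-D3(BJ)/def2-TZVP changes the reaction energy of the 4-nitrophenyl member by +7.4 kcal/mol and that of the tert-butyl member by +7.9 kcal/mol: the difference goes from -1.6 kcal/mol to -1.1 kcal/mol, a change of 0.5 kcal/mol.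

For 550 counted pairs from 320 reactions of the class, the median shift of a reaction energy is 7.0 kcal/mol in size, the median change of a difference 0.6 kcal/mol; eight in ten differences change by 1.0 kcal/mol or less; of 430 pairs with a lower member at B3LYP-D3(BJ)/def2-SVP, that member is still the lower at B3LYP-D3(BJ)/def2-TZVP in 391, the other one in none, and the call is too close in 39; the pairs counted for the class include this pair.

Given a further pair from this class, take the difference as it stands at B3LYP-D3(BJ)/def2-SVP and use that value at B3LYP-D3(BJ)/def2-TZVP: eight pairs out of ten stay within 1.0 kcal/mol; the ranking is kept in 391 of 430 ranked pairs; one reaction energy alone shifts by 7.0 kcal/mol in the median, at least double the 0.6 kcal/mol of a difference; whether either level is right in itself, these counts do not say.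

For this pair the rule is off by 0.5 kcal/mol, a miss within the 1.0 kcal/mol that covers eight pairs in ten; the tert-butyl member stays the lower member, at B3LYP-D3(BJ)/def2-SVP and at B3LYP-D3(BJ)/def2-TZVP.

How often such an estimate holds was counted on some computed cases of the class; for further cases it may hold less often.

The reaction energies are better taken from ωB97M-V/def2-TZVP, which on the same geometries gives -40.0 kcal/mol for the 4-nitrophenyl member and -41.4 kcal/mol for the tert-butyl member.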